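`O=S(=O)(c1ccccc1)[CH:3]=[N+:5]=[N-:2].C/[CH:6]=[CH:8]\C=O`

Five atoms make up the ring in which the bonds change: C3, N5 and N2 from one molecule, C6 and C8 from the other. The whole step, with those atoms labelled, is `O=S(=O)(c1ccccc1)[CH:3]=[N+:5]=[N-:2].C/[CH:6]=[CH:8]\C=O>>C[C@@H:6]1[N:2]=[N:5][C@@H:3](S(=O)(=O)c2ccccc2)[C@@H:8]1C=O`. The step drawn here, read from left to right, is a 1,3-dipolar cycloaddition of a diazo compound to an alkene. In the diazo compound, C3 carries a hydrogen and the phenylsulfonyl group, and the chain runs on through N5 to the end nitrogen, N2. In the alkene, C6 carries the methyl group and C8 carries the aldehyde group.

Two bonds form. C3-C8 joins the carbon of the diazo compound to the carbon with the aldehyde group. N2-C6 joins the end nitrogen to the carbon with the methyl group. In the drawn product, C3-N5 drops to a single bond and C8-C6 drops to a single bond, while N2 and N5 stand joined by a double bond. The new ring holds C3, C8, C6, N2 and N5, with the phenylsulfonyl group on C3, the aldehyde group on C8 and the methyl group on C6.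

What I want from the calculation is plain: where the top of the climb lies, how the two new bonds stand there, how high the climb is, and what the whole step comes to. For the numbers, energies are given in electronic energy at B3LYP-D3(BJ)/def2-SVP in the gas phase, unless something else is named, and a barrier is counted from the complex of the two partners. Charges are IAO charges and bond orders are Wiberg bond orders in the IAO basis.

Where on the path does the transition state lie? The transition state comes at 42% of the stretch of the path in which the bonds change. And how do C3-C8 and N2-C6 stand at that point? 42% into the stretch of the path in which the bonds change, the electronic energy at B3LYP-D3(BJ)/def2-SVP in the gas phase stands at 18.9 kcal/mol above the complex of the two partners; C3-C8 is 2.29 Å long (bond order 0.31), N2-C6 is 2.11 Å long (0.38). Judged by how far the bond changes have come, the transition state is early. Along the path the bonds change in one stage.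

How high is the climb? The calculation gives an 18.9 kcal/mol barrier in electronic energy above the complex of the two partners at B3LYP-D3(BJ)/def2-SVP in the gas phase, and beside it stands a 20.5 kcal/mol barrier in electronic energy above the complex of the two partners at ωB97M-V/def2-TZVP//B3LYP-D3(BJ)/def2-SVP in the gas phase.

On both sides of the drawing, N5 sits between C3 and N2. How do C3-C8 and N2-C6 stand toward the close of the stretch in which the bonds change? 99% into the stretch of the path in which the bonds change, the electronic energy at B3LYP-D3(BJ)/def2-SVP in the gas phase stands at 15.8 kcal/mol below the complex of the two partners; C3-C8 is 1.64 Å long (bond order 0.91), N2-C6 is 1.55 Å long (0.94). At 99% of that stretch the path is not yet at its end: the energy there lies 8.6 kcal/mol above the minimum at the product end of the path. The whole step comes to a reaction energy of -24.4 kcal/mol in electronic energy between the minima at the two ends of the path at B3LYP-D3(BJ)/def2-SVP in the gas phase. With the geometries unchanged, a better level, ωB97M-V/def2-TZVP, gives this step a reaction energy of -33.0 kcal/mol.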